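Start with me at the reactant end of the path, where every bond is still as it is drawn. Here is the whole step, reactants on the left and product on the right: `[CH2:6]=[N+:5]=[N-:4].C[C:3]#[C:2]c1ccccc1F>>C[C:3]1=[C:2](c2ccccc2F)[CH2:6][N:5]=[N:4]1`. As drawn, from left to right, this step is a 1,3-dipolar cycloaddition of a diazo compound to an alkyne.

Take the left-hand side one molecule at a time. One partner is `[CH2:6]=[N+:5]=[N-:4]`, a chain of three heavy atoms: the methylene carbon C6 is joined to N5, and N5 is joined to the terminal nitrogen N4. You can read the formal charges straight off the drawing, a positive one on N5 and a negative one on N4. The other partner is `C[C:3]#[C:2]c1ccccc1F`. Here C2 and C3 share the triple bond, C3 carries the methyl group and C2 carries the fluorophenyl ring.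

Now look across the arrow at `C[C:3]1=[C:2](c2ccccc2F)[CH2:6][N:5]=[N:4]1`. This molecule holds a five-membered ring. Walk round it and you pass C6, N5, N4, C3 and C2. Two bonds form to close it: C6-C2 joins the methylene carbon to the alkyne carbon that bears the aromatic ring, and N4-C3 joins the terminal nitrogen to the alkyne carbon that bears the methyl group. C6-N5 drops to a single bond. C2-C3 is drawn triple on the left and double on the right. The methyl group stays on C3, and the fluorophenyl ring stays on C2.

That much you can read with a pencil. Now the calculation takes over, and you need its conventions. Throughout, the level is B3LYP-D3(BJ)/def2-SVP in the gas phase, the energies are given in electronic energy and a barrier is counted from the complex of the two partners, unless something else is named. The bond orders are of Wiberg's kind, in the IAO basis and the charges are IAO charges.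

The path runs in one stage. Where does the transition state lie? The transition state is reached at 31% of the stretch of the path in which the bonds change. And how high is that point? The climb to it comes out as a barrier that comes to 20.7 kcal/mol in electronic energy above the complex of the two partners at B3LYP-D3(BJ)/def2-SVP in the gas phase. Beside it stands a barrier that comes to 21.9 kcal/mol in electronic energy above the complex of the two partners at ωB97M-V/def2-TZVP//B3LYP-D3(BJ)/def2-SVP in the gas phase. Is this transition state early or late? Early or late is judged here by the bond orders: on average the two forming bonds have come 26% of their way at the transition state (early under 40%, late over 60%), which makes it early; the place on the way, in per cent of the stretch, is a second measure.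

Now go past the top and put your finger on two pairs of atoms, C6 with C2 and N4 with C3. How long are those two contacts here? 49% of the way along the stretch of the path in which the bonds change, the electronic energy at B3LYP-D3(BJ)/def2-SVP in the gas phase lies 14.8 kcal/mol above the complex of the two partners; C6-C2 measures 2.02 Å (bond order 0.58), N4-C3 measures 2.13 Å (0.49).

Stay with C6-C2 and N4-C3 and walk on. 96% of the way along that stretch, the energy lies at -34.0 kcal/mol; C6-C2 measures 1.54 Å (bond order 0.98), N4-C3 measures 1.57 Å (0.99). The path goes on beyond the point at 96% of that stretch: the energy there is still 14.0 kcal/mol above the minimum at the product end of the path. The step as a whole carries a -48.0 kcal/mol reaction energy in electronic energy between the minima at the two ends of the path at B3LYP-D3(BJ)/def2-SVP in the gas phase.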